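Look first at what sits around the reacting atoms in the drawing: `CCC(=O)/[CH:2]=[CH:6]/[CH2:1][O:3][C:9](N(C)C)=[CH2:4]>>CCC(=O)[C@H:2]([CH2:4][C:9](N(C)C)=[O:3])[CH:6]=[CH2:1]`. C9 carries a dimethylamino group, a double bond to the methylene end C4, and O3, which ties it to C1. C2 is joined to a carbonyl group bearing an ethyl group, and a double bond links C2 to C6. As drawn, from left to right, this step is a Claisen-type [3,3]-sigmatropic rearrangement of an allyl vinyl or allyl aryl ether, sulfide or amine. C4-C2 forms and O3-C1 breaks. C9-O3 rises to a double bond, and C1-C6 rises to a double bond. C4-C9 drops to a single bond, and C6-C2 drops to a single bond. The path taken here passes through a saddle point where the six reacting atoms form a ring in the boat arrangement, s-cis at the carbonyl group on C2.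

The forecaster reasoned that the dimethylamino group should make C4 a strongly nucleophilic end and should lower the barrier relative to an unsubstituted allyl vinyl ether. It reasoned that the carbonyl group on C2 would help the new bond to C4. The forecaster judged that a boat would cost more than a chair and that the s-cis carbonyl would add a further cost. The forecaster expected a downhill step because an enol ether would give way to an amide carbonyl. It expected the lost enone conjugation and the new terminal alkene to pull back against that.

Unless something else is named, an energy here is an electronic energy at ωB97M-V/def2-TZVP on geometries from B3LYP-D3(BJ)/def2-SVP in the gas phase and a barrier is counted from the reactant at its lowest located minimum. The calculation arrives at a barrier that comes to 25.9 kcal/mol above the reactant at its lowest located minimum, in electronic energy at ωB97M-V/def2-TZVP//B3LYP-D3(BJ)/def2-SVP in the gas phase. The blind forecast of 26.0 kcal/mol for the barrier in electronic energy above the reactant at its lowest located minimum at ωB97M-V/def2-TZVP//B3LYP-D3(BJ)/def2-SVP in the gas phase came out 0.1 kcal/mol too high, which counts as a hit.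

The path itself starts from a minimum of its own, which gives a barrier that comes to 24.9 kcal/mol above the minimum at the reactant end of the path, in electronic energy at ωB97M-V/def2-TZVP//B3LYP-D3(BJ)/def2-SVP in the gas phase.

The method is the next thing to vary. Keeping the structures of the saddle point and of the minima on both sides as B3LYP-D3(BJ)/def2-SVP gave them, the barrier in electronic energy above the reactant at its lowest located minimum in the gas phase is 18.8 kcal/mol at B3LYP-D3(BJ)/def2-SVP, 24.7 kcal/mol at ωB97X-D/6-311+G(d,p), 26.1 kcal/mol at ωB97X-D/def2-SVP, 25.6 kcal/mol at ωB97X-D/def2-TZVP and 25.9 kcal/mol at ωB97M-V/def2-TZVP. Read as a shift, in electronic energy in the gas phase, the change from B3LYP-D3(BJ)/def2-SVP to ωB97X-D/6-311+G(d,p)//B3LYP-D3(BJ)/def2-SVP raises the barrier, counted from the reactant at its lowest located minimum, by 5.9 kcal/mol. Next to that, in electronic energy in the gas phase, the change from B3LYP-D3(BJ)/def2-SVP to ωB97X-D/def2-SVP//B3LYP-D3(BJ)/def2-SVP raises the barrier, counted from the reactant at its lowest located minimum, by 7.3 kcal/mol. The third comparison of this kind is that in electronic energy in the gas phase, the change from B3LYP-D3(BJ)/def2-SVP to ωB97X-D/def2-TZVP//B3LYP-D3(BJ)/def2-SVP raises the barrier, counted from the reactant at its lowest located minimum, by 6.8 kcal/mol.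

Continuum solvent comes last: the barrier, counted from the reactant at its lowest located minimum, moves by 0.1 kcal/mol on the way from the gas phase into a conductor-like polarizable continuum model of toluene, at B3LYP-D3(BJ)/def2-SVP, in electronic energy: the two values count as about the same. With the second model of that solvent, the barrier, counted from the reactant at its lowest located minimum, moves by 0.4 kcal/mol on the way from the gas phase into the SMD (solvation model based on density) continuum model of toluene, at B3LYP-D3(BJ)/def2-SVP, in electronic energy: the two values count as about the same. Moving to the other solvent, the barrier, counted from the reactant at its lowest located minimum, moves by 0.2 kcal/mol on the way from the gas phase into a conductor-like polarizable continuum model of acetonitrile, at B3LYP-D3(BJ)/def2-SVP, in electronic energy: the two values count as about the same. With its second model, the barrier, counted from the reactant at its lowest located minimum, moves by 0.4 kcal/mol on the way from the gas phase into the SMD (solvation model based on density) continuum model of acetonitrile, at B3LYP-D3(BJ)/def2-SVP, in electronic energy: the two values count as about the same.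

The path ends with a reaction energy of -32.3 kcal/mol between the minima at the two ends of the path, in electronic energy at ωB97M-V/def2-TZVP//B3LYP-D3(BJ)/def2-SVP in the gas phase. The geometry's own method gives a reaction energy of -31.1 kcal/mol between the minima at the two ends of the path, in electronic energy at B3LYP-D3(BJ)/def2-SVP in the gas phase. The step shows a reaction energy of -35.1 kcal/mol between the reactant and the product, each at its lowest located minimum, in electronic energy at ωB97M-V/def2-TZVP//B3LYP-D3(BJ)/def2-SVP in the gas phase. The blind forecast of -19.0 kcal/mol for the reaction energy in electronic energy between the reactant and the product, each at its lowest located minimum at ωB97M-V/def2-TZVP//B3LYP-D3(BJ)/def2-SVP in the gas phase came out 16.1 kcal/mol too high.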